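`C[C:5](=[O:2])/[CH:7]=[CH:9]\[O:6][CH:8]=O>>C/[C:5]([O:2][CH:8]=O)=[CH:7]/[CH:9]=[O:6]`

`C[C:5](=[O:2])/[CH:7]=[CH:9]\[O:6][C:8](=O)c1cc(F)cc(F)c1>>C/[C:5]([O:2][C:8](=O)c1cc(F)cc(F)c1)=[CH:7]/[CH:9]=[O:6]`

Each of the two reactions drawn here, read from left to right, is a 1,5-shift of an acyl group between the two oxygens of an enol ester of a 1,3-dicarbonyl compound.

The single change: C8 carries a hydrogen atom in the hydrogen member and a 3,5-difluorophenyl ring in the 3,5-difluorophenyl member. The rest of the two drawings is identical. Each reactant has a chain of five atoms, O2, C5, C7, C9 and O6. C5 carries a methyl group and is doubly bonded to O2, making it a ketone carbon. C5 is singly bonded to C7, C7 is doubly bonded to C9, and C9 carries O6. O6 is the ester oxygen, linked to C8, and C8 also carries an unlabelled carbonyl oxygen, which stays a carbonyl oxygen on both sides of the arrow.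

In both reactions O2-C8 forms and O6-C8 breaks, so the acyl group passes from O6 to O2. Along the chain, C5-C7 rises to a double bond, C7-C9 drops to a single bond, C9-O6 rises to a double bond, and O2-C5 drops to a single bond.

The varied group stands directly on a reacting atom: C8 is the carbon where one bond forms and another breaks. The two fluorine atoms of the ring sit on carbons that are not adjacent to the ring carbon attached to C8.

In each product the acyl group sits on O2, C5 is an enol carbon bearing the methyl group and O2, and C9 is an aldehyde carbon with O6 as its carbonyl oxygen.

The energies in both media rest on the geometries optimised in the gas phase; the numbers compared are electronic energies at B3LYP-D3(BJ)/def2-SVP; a barrier means, for both members, the height above the reactant at its lowest located minimum; gaps of 1.0 kcal/mol or less are left uncalled.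

The hydrogen member comes to a barrier of 14.5 kcal/mol in the gas phase, the 3,5-difluorophenyl member to one of 18.7 kcal/mol; the hydrogen member's is the lower by 4.2 kcal/mol.

In a conductor-like polarizable continuum model of acetonitrile, the hydrogen member has a barrier of 14.8 kcal/mol and the 3,5-difluorophenyl member one of 18.2 kcal/mol: the hydrogen member has the lower one, by 3.4 kcal/mol.

With the change of medium the hydrogen member's barrier moves by +0.3 kcal/mol and the 3,5-difluorophenyl member's by -0.5 kcal/mol; the gap, the 3,5-difluorophenyl member's barrier less the hydrogen member's, goes from +4.2 kcal/mol to +3.4 kcal/mol: a move of 0.8 kcal/mol.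

For the 311 pairs counted in this class, which 235 reactions make up, the same change of medium moves a barrier by 0.5 kcal/mol in the median and a pair's gap by 0.3 kcal/mol, sizes without sign; eight of ten gaps move by 0.8 kcal/mol or less; the order that is called in the gas phase, in 175 pairs, stands in the conductor-like model of acetonitrile in 149, is turned round in none and is too close to call in 26; this pair is among those counted.

When a further pair of the class is taken up, carry the gap over from the gas phase to the conductor-like model of acetonitrile unchanged and allow 0.8 kcal/mol, which covers eight cases of ten; a barrier by itself moves by 0.5 kcal/mol in the median, more than a gap (0.3 kcal/mol) but less than twice as far; these numbers leave aside how near the continuum model comes to the truth.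

Worked on this pair: a move of 0.8 kcal/mol, within the 0.8 kcal/mol that eight of ten keep; the order of the two holds, with the hydrogen member the lower in the gas phase as in the conductor-like model of acetonitrile.

How often such an estimate holds was counted on some computed cases of the class; for further cases it may hold less often.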